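`CO[c:5]1[cH:4][cH:7]o[cH:9]1.FC(F)[CH:1]=[O:8]`

What does the group on C5 do to the barrier when a furan ring adds the aldehyde `[O:8]=[CH:1]C(F)F` across C9 and C7?

The structures as drawn give the start of the answer. C5 carries a methoxy group in `CO[c:5]1[cH:4][cH:7]o[cH:9]1` and a bromine in `Br[c:5]1[cH:4][cH:7]o[cH:9]1`. Its ring neighbours are C4 and C9, and the ring oxygen joins C9 to C7. The aldehyde carbon C1 carries the difluoromethyl group and a double bond to O8. For the methoxy member the whole change is drawn as `CO[c:5]1[cH:4][cH:7]o[cH:9]1.FC(F)[CH:1]=[O:8]>>CO[C:5]1=[CH:4][C@H:7]2O[C@@H:9]1[C@@H:1](C(F)F)[O:8]2`. Two bonds form: C9-C1 and C7-O8. C1-O8 drops to a single bond, and C5-C4 rises to a double bond. C5 takes part in neither new bond, so the varied group sits on the neighbour of C9, an atom that gains a bond.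

From these structures the forecaster reasoned that the two fluorines would make C1 strongly electrophilic. It expected the furan ring to supply the electrons. The forecaster thought that a methoxy group on C5 would push density onto C9. It expected the same group to stabilise the positive charge developing on C5. A bromine on that carbon should be a poor donor and an inductive withdrawer. The forecaster concluded that the methoxy member would have the clearly lower barrier, and that the gap should reflect a strong donor set against a weak withdrawer.

The level is ωB97M-V/def2-TZVP//B3LYP-D3(BJ)/def2-SVP in the gas phase, the energies are given in electronic energy and a barrier is counted from the separated molecules, unless something else is named. On the order of the pair, the blind forecast that the methoxy member would have the lower barrier holds: the barrier in electronic energy above the separated molecules at ωB97M-V/def2-TZVP//B3LYP-D3(BJ)/def2-SVP in the gas phase for the methoxy member, 11.3 kcal/mol, is lower than that for the bromo member, 17.3 kcal/mol. The blind forecast of 5.0 kcal/mol for the gap by which the methoxy member would lie below the other, both barriers taken in electronic energy above the separated molecules at ωB97M-V/def2-TZVP//B3LYP-D3(BJ)/def2-SVP in the gas phase, came out 1.0 kcal/mol too small, which counts as a hit. In the calculation, the barrier in electronic energy above the separated molecules at ωB97M-V/def2-TZVP//B3LYP-D3(BJ)/def2-SVP in the gas phase of the bromo member lies 6.0 kcal/mol above that of the methoxy member.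

Now the transition states, bond by bond. Charges are IAO charges and bond orders are Wiberg bond orders in the IAO basis, at B3LYP-D3(BJ)/def2-SVP. The reacting atoms form a ring of six atoms, and the shape is endo in both members. The varied group stands next to C9. The bond to ask about next is C9-C1, set against C7-O8. C9-C1 is further along than C7-O8 at the transition state of the methoxy member, and at the transition state of the bromo member, C7-O8 is less advanced than C9-C1. Across the pair, the two members are about the same in the share of its change in bond order that C9-C1 has made, the share of its change in bond order that C7-O8 has made, the charge on C9, the charge on C7 and the charge on C1, all at the transition state. On the position along the path, the transition state is central in both members.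

The barriers can be read a second time, and the barrier in electronic energy above the separated molecules at B3LYP-D3(BJ)/def2-SVP in the gas phase for the methoxy member, 8.0 kcal/mol, is lower than that for the bromo member, 14.6 kcal/mol. The step ends in `COC1=C[C@@H]2O[C@H](C(F)F)[C@H]1O2` for the methoxy member and `FC(F)[C@H]1O[C@H]2C=C(Br)[C@@H]1O2` for the bromo member, and the reaction energy in electronic energy between the separate, relaxed molecules of the two sides at ωB97M-V/def2-TZVP//B3LYP-D3(BJ)/def2-SVP in the gas phase for the bromo member, -6.0 kcal/mol, is higher than that for the methoxy member, -9.5 kcal/mol.

Next comes O8, the aldehyde oxygen at the end of the forming C7-O8 bond. The charge on O8 at the transition state of the bromo member, -0.48 e, is more positive than that at the transition state of the methoxy member, -0.53 e. How does the charge on O8 at the transition state go with the barrier in this pair?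

In this pair the lower barrier in electronic energy above the separated molecules at ωB97M-V/def2-TZVP//B3LYP-D3(BJ)/def2-SVP in the gas phase goes with the more negative charge on O8 at the transition state.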